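From `c1ccc([C:6]#[N+:8][S-:4])cc1.CO[C:5]#[CH:2]>>CO[c:5]1[s:4][n:8][c:6](-c2ccccc2)[cH:2]1`, the bonds to make are C6-C2 and S4-C5. As drawn, from left to right, this step is a 1,3-dipolar cycloaddition of a nitrile sulfide to an alkyne. One partner is benzonitrile sulfide: a phenyl ring on C6, a triple bond from C6 to N8, and S4 on N8. N8 has the formal plus charge and S4 the formal minus. The other partner is methoxyacetylene: C5 carries the methoxy oxygen, C2 carries a hydrogen, and C2-C5 is drawn as a triple bond. The new bonds join the two ends of one molecule to the two ends of the other: C6, the carbon with the phenyl ring, bonds to the hydrogen-bearing alkyne carbon C2, and S4 bonds to the oxygen-bearing alkyne carbon C5. The product is an isothiazole, a five-membered ring of S4, N8, C6, C2 and C5, and C6-N8 and C2-C5 are drawn there as ring bonds in place of triple bonds. The product carries neither of the two formal charges of the nitrile sulfide. All barriers rest on electronic energies from B3LYP-D3(BJ)/def2-SVP; nothing was optimised in a solvent model: the gas-phase geometries are kept, and the energy in such a model is computed on them as they are; the zero of every barrier is the separated molecules. For this step the calculation gives a barrier of 8.0 kcal/mol in the gas phase and of 10.3 kcal/mol in a conductor-like polarizable continuum model of acetonitrile, and the shift is +2.3 kcal/mol. With 413 steps of this class counted, this change of medium moves the barrier by +2.5 kcal/mol in the median; +1.9 kcal/mol to +3.8 kcal/mol covers eight of ten steps; this step belongs to those counted and lies within that span. Turning to a further step of this class, add 2.5 kcal/mol to its barrier in the gas phase to estimate the one in the conductor-like model of acetonitrile; the margin on that is 1.3 kcal/mol, the farthest that the span runs from its median; what the margin covers is the shift's spread among the counted steps, not a model's error; at 1.3 kcal/mol the margin is over half of the median's 2.5 kcal/mol: the rule says which way the barrier shifts rather than how far. This step's barrier by the rule is 8.0 kcal/mol plus 2.5 kcal/mol, which is 10.5 kcal/mol, and the calculation in the conductor-like model of acetonitrile has 10.3 kcal/mol, so that 0.2 kcal/mol lies between the two, inside the margin; with nothing added the gap would be 2.3 kcal/mol.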